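`CC(=O)c1ccc(/[N:8]=[C:2](\C)[N-:4][N+:7]#[C:9]C)cc1`

A methyl group sits on C2 and another on C9, and N8 carries a benzene ring with an acetyl group para to it: `CC(=O)c1ccc(/[N:8]=[C:2](\C)[N-:4][N+:7]#[C:9]C)cc1>>CC(=O)c1ccc(-[n:8]2[c:9](C)[n:7][n:4][c:2]2C)cc1`. N4 and N7 stand between those two carbons and carry no group of their own.

What links these atoms in the reactant? N8 is doubly bonded to C2, C2 is singly bonded to N4, N4 is singly bonded to N7, and N7 is triply bonded to C9. N4 bears a formal negative charge and N7 a formal positive one. The five atoms make an open chain, with N8 at one end and C9 at the other.

Which bond has to form? The product joins the two ends of that chain: C9-N8 forms. It is the only new bond, and no bond breaks in this step.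

What does the new ring look like? The product has a five-membered ring of three nitrogens and two carbons. In it, N8 keeps its benzene ring and is bonded to both C2 and C9, while N4 and N7 are neighbours.

What becomes of the remaining bonds of the chain? C9-N7 drops from a triple to a double bond. N4-C2 rises to a double bond. C2-N8 drops to a single bond. The product as drawn bears no formal charge.

And the acetyl group? It stands outside the reacting atoms, and none of its bonds changes. The bond that ties the benzene ring to N8 is likewise drawn the same on both sides of the arrow.

How high is the saddle point between these two structures?

Each number in a solvent rests on single points at the gas-phase geometries, in electronic energy at B3LYP-D3(BJ)/def2-SVP, and is set against the gas phase; the barrier is counted from the minimum at the reactant end of the path; up to 0.5 kcal/mol counts as about the same. The calculation finds a barrier of 5.4 kcal/mol in the gas phase.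

With the conductor-like model, acetonitrile raises the barrier by 0.8 kcal/mol; toluene raises it by 0.4 kcal/mol: the second counts as about the same as in the gas phase. With SMD, acetonitrile raises the barrier by 0.9 kcal/mol; toluene raises it by 0.6 kcal/mol. Which of the two continuum models is used, the conductor-like one or SMD, moves the barrier by no more than 0.5 kcal/mol for either solvent.

By charge is meant the IAO charge. As drawn, the labelled atoms are the five chain atoms N8, C2, N4, N7 and C9; at them C9-N8 forms, C9-N7 drops to a double bond, N4-C2 rises to a double bond and C2-N8 drops to a single bond. Signs aside, the labelled atoms bear about as much charge at the transition state as at the reactant end of the path. Take 100 steps computed alike whose labelled atoms bear about as much charge, signs aside, at the transition state: acetonitrile in the conductor-like model lowers the barrier in 46 of them, leaves it about the same in 36 and raises it in 18; this step is among the 18 with the higher barrier; in SMD acetonitrile raises this step's barrier.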